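Read as drawn, this case has an ethyl group on the diazo carbon of one reactant and an amino nitrogen, carrying one ethyl and one methyl group, on the cyano carbon of the other: `CC[CH:6]=[N+:7]=[N-:3].CCN(C)[C:9]#[N:2]>>CCN(C)[C:9]1=[N:2][N:3]=[N:7][C@@H:6]1CC`. The step drawn here, read from left to right, is a 1,3-dipolar cycloaddition of a diazo compound to a cyano group. The diazo reactant, `CC[CH:6]=[N+:7]=[N-:3]`, has its carbon C6 doubly bonded to N7; C6 also carries one hydrogen and the ethyl group. N7 bears the formal positive charge, and the terminal nitrogen N3 bears the formal negative charge. The cyano reactant, `CCN(C)[C:9]#[N:2]`, is a cyanamide, in which C9 is triply bonded to N2 and singly bonded to the amino nitrogen. The product side holds one molecule, `CC[C@H:6]1[N:7]=[N:3][N:2]=[C:9]1N(C)CC`, and it has no formal charges. Its ring has five atoms: C6, C9, N2, N3 and N7. Two bonds form. C6-C9 joins the diazo carbon to the cyano carbon, and N3-N2 joins the terminal nitrogen of the diazo group to the cyano nitrogen. C6-N7 drops to a single bond. C9-N2, drawn triple on the reactant side, is drawn double in the product. C6 is a stereocentre in the product, drawn with one configuration. A reaction energy here is the product side's energy less the reactant side's, taken between the separate, relaxed molecules of the two sides; the geometries, the harmonic frequencies and the energies all come from one level, B3LYP-D3(BJ)/def2-SVP in the gas phase; in this class two molecules become one. A correction of +4.5 kcal/mol leads from this step's reaction energy of -26.8 kcal/mol in electronic energy to -22.3 kcal/mol with zero-point energy. The correction is a change in zero-point energy, the energy that every vibration keeps even at absolute zero: two molecules end as one, so free motion has turned into further vibrations, and the product side holds more zero-point energy. Leaving the class aside and counting all 22,029 computed steps in which two molecules become one, none larger than 28 non-hydrogen atoms, the median correction is +4.5 kcal/mol, four in five from +3.4 kcal/mol to +5.6 kcal/mol; for a step whose class is not counted, that gives: electronic reaction energy plus 4.5 kcal/mol, margin 1.1 kcal/mol. That count is mostly of cycloadditions, though, and a whole class of any kind can lie outside its margin. Within the class, over 63 counted steps, the correction has its median at +4.0 kcal/mol; +3.2 kcal/mol to +4.6 kcal/mol holds four of five; this step lies inside that range. The finer rule puts the reaction energy with zero-point energy of a further step of the class at its electronic reaction energy plus 4.0 kcal/mol, margin 0.8 kcal/mol, that range's farthest reach from its median; the two margins come from how far the corrections scatter; the error of the level itself is in neither. On this step the rule by the count of molecules gives -22.3 kcal/mol, which is the computed value to the tenth. The class's rule, worked likewise: -26.8 kcal/mol plus 4.0 kcal/mol gives -22.8 kcal/mol, 0.5 kcal/mol from the computed -22.3 kcal/mol, inside the class's margin of 0.8 kcal/mol; on this step the rule by the count of molecules is the closer of the two.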